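Start with what sits at the reacting atoms. In `Br[C:1]#[N+:8][O-:2]` a bromine stands on C1, C1 is triple-bonded to N8, and N8 carries O2, with a formal plus on N8 and a formal minus on O2. In `CO[C:3](C)=[CH2:4]` C3 bears a methyl and a methoxy group, while C4 is a bare methylene end. The whole step is drawn as `Br[C:1]#[N+:8][O-:2].CO[C:3](C)=[CH2:4]>>CO[C@:3]1(C)[O:2][N:8]=[C:1](Br)[CH2:4]1`.

As drawn, from left to right, this step is a 1,3-dipolar cycloaddition of a nitrile oxide to an alkene.

Two bonds form, C1-C4 and O2-C3, and the reacting atoms make a ring of five atoms.

What can be foreseen from these structures? The forecaster reasoned that the bromine on C1 would make the dipole more electrophilic and lower the barrier a little. It expected the methyl and methoxy groups on C3 to offset part of that at the oxygen end. The forecaster expected the product to lie below the reactants because two pi bonds should be traded for two new single bonds and a carbon-nitrogen double bond. It expected a slightly smaller release than with an unsubstituted alkene because the product should lose the stabilising conjugation of the starting alkene.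

How high is the climb? Here the level is ωB97M-V/def2-TZVP//B3LYP-D3(BJ)/def2-SVP in the gas phase, energies are told in electronic energy and a barrier is measured from the separated molecules, save where something else is named. For this step the calculation arrives at a barrier that comes to 11.9 kcal/mol in electronic energy above the separated molecules at ωB97M-V/def2-TZVP//B3LYP-D3(BJ)/def2-SVP in the gas phase. The blind forecast of 12.0 kcal/mol for the barrier in electronic energy above the separated molecules at ωB97M-V/def2-TZVP//B3LYP-D3(BJ)/def2-SVP in the gas phase was 0.1 kcal/mol too high, which counts as a hit.

From where should the count begin? Two starting points are on offer: the separated molecules and the complex that they form. Counted from the complex of the two partners the barrier in electronic energy at B3LYP-D3(BJ)/def2-SVP in the gas phase is 3.0 kcal/mol higher than counted from the separated molecules. One caution: in a basis of this size each partner borrows the other's basis functions once the two are close, which lowers the complex and the transition state by a few kcal/mol against the separated molecules (basis-set superposition).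

The minimum at the reactant end of the path is that complex. Measured from it, the saddle point has a barrier that comes to 12.7 kcal/mol in electronic energy above the complex of the two partners at ωB97M-V/def2-TZVP//B3LYP-D3(BJ)/def2-SVP in the gas phase.

What does the method do to the number? Keep the structures and change only the energy evaluation. One set of structures, the saddle point and the minima on both sides as optimised at B3LYP-D3(BJ)/def2-SVP, gives a barrier in electronic energy above the separated molecules in the gas phase of 5.8 kcal/mol at B3LYP-D3(BJ)/def2-SVP, 3.2 kcal/mol at B3LYP-D3(BJ)/6-31G(d), 7.9 kcal/mol at B3LYP-D3(BJ)/def2-TZVP and 11.9 kcal/mol at ωB97M-V/def2-TZVP. In one direction, going from B3LYP-D3(BJ)/def2-SVP to B3LYP-D3(BJ)/6-31G(d)//B3LYP-D3(BJ)/def2-SVP, in electronic energy in the gas phase, lowers the barrier, counted from the separated molecules, by 2.6 kcal/mol. In the other, going from B3LYP-D3(BJ)/def2-SVP to B3LYP-D3(BJ)/def2-TZVP//B3LYP-D3(BJ)/def2-SVP, in electronic energy in the gas phase, raises the barrier, counted from the separated molecules, by 2.1 kcal/mol.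

Last comes the surrounding medium. First, going from the gas phase to a conductor-like polarizable continuum model of acetonitrile at B3LYP-D3(BJ)/def2-SVP, in electronic energy, raises the barrier, counted from the separated molecules, by 1.4 kcal/mol. Next, going from the gas phase to the SMD (solvation model based on density) continuum model of acetonitrile at B3LYP-D3(BJ)/def2-SVP, in electronic energy, moves the barrier, counted from the separated molecules, by 0.2 kcal/mol: the two values count as about the same. For the other liquid, going from the gas phase to a conductor-like polarizable continuum model of toluene at B3LYP-D3(BJ)/def2-SVP, in electronic energy, moves the barrier, counted from the separated molecules, by 0.8 kcal/mol: the two values count as about the same. With its second model, going from the gas phase to the SMD (solvation model based on density) continuum model of toluene at B3LYP-D3(BJ)/def2-SVP, in electronic energy, moves the barrier, counted from the separated molecules, by 0.4 kcal/mol: the two values count as about the same.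

Where does the step lead? The product `CO[C@@:3]1(C)[CH2:4][C:1](Br)=[N:8][O:2]1` holds a ring of five atoms: C3, O2, N8, C1 and C4.

The calculation reports a reaction energy that comes to -59.9 kcal/mol in electronic energy between the minima at the two ends of the path at ωB97M-V/def2-TZVP//B3LYP-D3(BJ)/def2-SVP in the gas phase.

The smaller basis gives a reaction energy that comes to -49.9 kcal/mol in electronic energy between the minima at the two ends of the path at B3LYP-D3(BJ)/def2-SVP in the gas phase.

The step has a reaction energy that comes to -60.9 kcal/mol in electronic energy between the separate, relaxed molecules of the two sides at ωB97M-V/def2-TZVP//B3LYP-D3(BJ)/def2-SVP in the gas phase.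

The blind forecast of -42.0 kcal/mol for the reaction energy in electronic energy between the separate, relaxed molecules of the two sides at ωB97M-V/def2-TZVP//B3LYP-D3(BJ)/def2-SVP in the gas phase was 18.9 kcal/mol too high.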